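I start with the drawing. `C[N:2](C)C` has three methyl groups on N2, and N2 carries no charge. `N#C[CH2:8][Br:5]` has a cyano group and Br5 on the methylene carbon C8. Two hydrogens complete C8. The reaction I have to follow is `C[N:2](C)C.N#C[CH2:8][Br:5]>>C[N+:2](C)(C)[CH2:8]C#N.[Br-:5]`. Two bonds change. N2-C8 forms. C8-Br5 breaks. N2 ends with a formal plus charge, and Br5 ends as bromide. Both partners are neutral as drawn, and the right side holds two ions. As drawn, from left to right, this step is a Menshutkin reaction (an amine with an alkyl halide).

Now I ask what the structures alone would lead one to think. The forecaster reasoned that the cyano group on C8 should speed the attack of N2. Bromide should be a good leaving group. The lone pair on N2 should be fully available. The forecaster concluded that the barrier should lie below that of an unactivated alkyl bromide. The forecaster pictured one transition state with both bonds partial and no intermediate. It expected the two bonds to change together, with neither clearly ahead of the other. The forecaster reasoned that the leaving group, the cyano group and the polar medium should bring the transition state early. I note those expectations and turn to the calculation.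

I need the conventions now. Energies are given in electronic energy at B3LYP-D3(BJ)/ma-def2-SVP (with p functions on hydrogen) in a conductor-like polarizable continuum model of acetonitrile, unless something else is named, and a barrier is counted from the complex of the two partners; the geometries were optimised in that medium too. Bond orders are Wiberg bond orders in the IAO basis.

I look at N2-C8 and C8-Br5 on the path: 5% into the stretch of the path in which the bonds change, the electronic energy at B3LYP-D3(BJ)/ma-def2-SVP (with p functions on hydrogen) in a conductor-like polarizable continuum model of acetonitrile stands at 2.2 kcal/mol above the complex of the two partners; N2-C8 is 2.58 Å long (bond order 0.07), C8-Br5 is 2.09 Å long (0.85). I commit to following these two bonds and nothing else.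

Where does the transition state lie? The transition state comes at 38% of the stretch of the path in which the bonds change. The blind forecast that the transition state would be early holds: judged by how far the bond changes have come at the transition state, 37% on average (under 40% early, over 60% late), the transition state is early; the per cent of the stretch says where it lies on the way, which is another measure.

How high does it stand? The calculation gives a 13.6 kcal/mol barrier in electronic energy above the complex of the two partners at ωB97M-V/def2-TZVP//B3LYP-D3(BJ)/ma-def2-SVP (with p functions on hydrogen) in a conductor-like polarizable continuum model of acetonitrile. On the path itself I find a 7.0 kcal/mol barrier in electronic energy above the complex of the two partners at B3LYP-D3(BJ)/ma-def2-SVP (with p functions on hydrogen) in a conductor-like polarizable continuum model of acetonitrile. The blind forecast of 14.0 kcal/mol for the barrier in electronic energy above the complex of the two partners at B3LYP-D3(BJ)/ma-def2-SVP (with p functions on hydrogen) in a conductor-like polarizable continuum model of acetonitrile was 7.0 kcal/mol too high.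

Now I take each bond on its own. N2-C8 reaches half of its change at 56% of the stretch of the path in which the bonds change. C8-Br5 reaches half of its change at 43% of that stretch. On the sequence of the two, the blind forecast that the two bonds would change together along the path has the numbers leaning against it: they put C8-Br5 ahead, though not by enough on every measure for a firm call. As for the profile of the climb, the forecast that the path would run in one stage holds: the path runs in one stage.

I check N2-C8 and C8-Br5 once more: 75% into the stretch of the path in which the bonds change, the electronic energy at B3LYP-D3(BJ)/ma-def2-SVP (with p functions on hydrogen) in a conductor-like polarizable continuum model of acetonitrile stands at 4.3 kcal/mol below the complex of the two partners; N2-C8 is 1.87 Å long (bond order 0.68), C8-Br5 is 2.71 Å long (0.15).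

One more check: the point at 75% of that stretch is not the path's end: its energy stands 22.3 kcal/mol above the minimum at the product end of the path. I close the account with a -26.6 kcal/mol reaction energy in electronic energy between the minima at the two ends of the path at B3LYP-D3(BJ)/ma-def2-SVP (with p functions on hydrogen) in a conductor-like polarizable continuum model of acetonitrile.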